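How high is the barrier of this step, and does the number change with the method of calculation?

Let us begin with the groups on the reacting atoms in `COc1ccc(/[CH:2]=[N+:8](/C)[O-:3])cc1.FC(F)[C:6]#[CH:9]>>COc1ccc([C@H:2]2[N:8](C)[O:3][CH:9]=[C:6]2C(F)F)cc1`. C2 carries a para-methoxyphenyl ring and a hydrogen, and it is joined by a double bond to N8. N8 bears a methyl group and a formal positive charge, and O3 on N8 bears the formal negative charge. On the other partner, C6 carries a difluoromethyl group, while C9 is the terminal carbon with its hydrogen. The step drawn here, read from left to right, is a 1,3-dipolar cycloaddition of a nitrone to an alkyne. Reading the two sides against each other, C2-C6 and O3-C9 are the new bonds, C2-N8 drops to a single bond, and C6-C9 is drawn as a double bond in the product. C2, N8, O3, C9 and C6 then make up a five-membered ring.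

What would one expect from these structures alone? The forecaster reasoned that the linear alkyne must bend and that the dipole must lose its conjugation with the aryl ring. It thought this would make the climb more demanding than with an alkene. The forecaster argued that the difluoromethyl group should narrow the donor-acceptor gap, but it judged that group a weak activator. The barrier was expected near the middle of the range for activated dipolar cycloadditions. The forecaster also reasoned that two pi bonds are traded for two sigma bonds. It expected the high energy of the alkyne to make the step strongly exothermic.

Now to the calculation: here the level is ωB97M-V/def2-TZVP//B3LYP-D3(BJ)/def2-SVP in the gas phase, energies are told in electronic energy and a barrier is measured from the separated molecules, save where something else is named. The saddle point of the step gives a barrier that comes to 10.3 kcal/mol in electronic energy above the separated molecules at ωB97M-V/def2-TZVP//B3LYP-D3(BJ)/def2-SVP in the gas phase. On the height of the climb, the blind forecast of 14.0 kcal/mol for the barrier in electronic energy above the separated molecules at ωB97M-V/def2-TZVP//B3LYP-D3(BJ)/def2-SVP in the gas phase lies 3.7 kcal/mol over the calculated value.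

You also asked about the method, so let us keep the geometries fixed and change only the energy calculation. With the saddle point and the minima on both sides kept as optimised at B3LYP-D3(BJ)/def2-SVP, the barrier in electronic energy above the separated molecules in the gas phase comes to 5.7 kcal/mol at B3LYP-D3(BJ)/def2-SVP, 5.2 kcal/mol at B3LYP-D3(BJ)/6-31G(d), 6.9 kcal/mol at M06-2X/6-31G(d), 9.4 kcal/mol at PBE0-D3(BJ)/def2-TZVP and 10.3 kcal/mol at ωB97M-V/def2-TZVP. Now take the level of the geometries as the reference point. From B3LYP-D3(BJ)/def2-SVP to B3LYP-D3(BJ)/6-31G(d)//B3LYP-D3(BJ)/def2-SVP the barrier, counted from the separated molecules, moves by 0.5 kcal/mol: the two values count as about the same; both barriers are in electronic energy in the gas phase. Next, from B3LYP-D3(BJ)/def2-SVP to M06-2X/6-31G(d)//B3LYP-D3(BJ)/def2-SVP the barrier, counted from the separated molecules, rises by 1.2 kcal/mol; both barriers are in electronic energy in the gas phase. Then, from B3LYP-D3(BJ)/def2-SVP to PBE0-D3(BJ)/def2-TZVP//B3LYP-D3(BJ)/def2-SVP the barrier, counted from the separated molecules, rises by 3.7 kcal/mol; both barriers are in electronic energy in the gas phase.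

Where does the step lead? The path closes with a reaction energy that comes to -43.9 kcal/mol in electronic energy between the minima at the two ends of the path at ωB97M-V/def2-TZVP//B3LYP-D3(BJ)/def2-SVP in the gas phase. Its two ends also show a reaction energy that comes to -40.5 kcal/mol in electronic energy between the minima at the two ends of the path at B3LYP-D3(BJ)/def2-SVP in the gas phase. The separate molecules show a reaction energy that comes to -51.7 kcal/mol in electronic energy between the separate, relaxed molecules of the two sides at ωB97M-V/def2-TZVP//B3LYP-D3(BJ)/def2-SVP in the gas phase. The blind forecast of -41.0 kcal/mol for the reaction energy in electronic energy between the separate, relaxed molecules of the two sides at ωB97M-V/def2-TZVP//B3LYP-D3(BJ)/def2-SVP in the gas phase lies 10.7 kcal/mol over the calculated value.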